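Bonds to make and break, by label, in `C=[C:3]=[C:9](C)[C:1](=[O:5])[NH:7]C>>C=[C:3]([C:9](C)=[C:1]=[O:5])[NH:7]C`: N7-C3 is made, N7-C1 is broken. In this step a carbon-nitrogen bond forms, a carbon-nitrogen bond breaks, a carbon-carbon single bond becomes a double bond and a carbon-carbon double bond becomes a single bond; the steps of its class, steps that start from one molecule, taken from two public data sets and computed anew, all share this pattern of bonds between the same elements. Membership goes by the changing bonds and by which of them share an atom, not by what else the molecule bears; the largest member has 9 non-hydrogen atoms. Now the drawing, atom by atom. The reactant is an allene with an amide group on one end. C3 is the central allene carbon, double-bonded to an unlabelled methylene carbon on one side and to C9 on the other. C9 carries a methyl group and C1. C1 is the amide carbonyl carbon, with O5 double-bonded to it and N7 as its third neighbour. N7 bears one hydrogen and a methyl group, and the chain from N7 to C3 runs through C1 and C9. In the step, C9-C3 drops to a single bond and C1-C9 rises to a double bond. At the saddle point N7, C3, C9 and C1 make a ring of four atoms, with O5 outside it. The product is a ketene with an amine on its vinyl side: C1 now has two neighbours, C9 and O5, with a double bond to each, and C3 now bears N7, single-bonded, beside C9 and its methylene carbon. In this class one molecule passes through the saddle point; level, geometries and harmonic frequencies: B3LYP-D3(BJ)/def2-SVP, gas phase; both barriers count from the minimum at the reactant end of the path. A barrier with zero-point energy is the electronic barrier plus the change in the energy that vibrations retain at absolute zero. This step's barrier: 37.5 kcal/mol in electronic energy, 36.2 kcal/mol with zero-point energy; the correction is -1.3 kcal/mol. The class is counted over 165 steps: their median correction is -1.8 kcal/mol, and four in five of them fall between -2.9 kcal/mol and -1.1 kcal/mol; the step told here lies inside that range. For a further step of the class: its electronic barrier less 1.8 kcal/mol, margin 1.1 kcal/mol: enough in at least four of five counted steps. Here: 35.7 kcal/mol with the median correction, 36.2 kcal/mol by the calculation: 0.5 kcal/mol apart, inside the margin.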